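What the forecaster could see was the drawn step, the bonds that change, the level and the medium; what it could not see was any number of the calculation. The drawn step is `CCO[C:8](/[CH:1]=[CH:9]/CCC[CH:2]=[CH2:3])=[CH2:7]>>CCO[C:8]1=[CH:1][C@@H:9]2CCC[C@@H:2]2[CH2:3][CH2:7]1`. The step drawn here, read from left to right, is an intramolecular Diels-Alder reaction. On the left, an ethoxy group stands on C8, and double bonds are drawn at C8-C7, C9-C1 and C2-C3. C8 is joined to C1, and three methylene carbons link C9 to C2, which carries the terminal carbon C3. Two bonds form, C9-C2 and C7-C3, while C1-C8 rises to a double bond and C9-C1, C8-C7 and C2-C3 drop to single bonds. The product holds a six-membered ring fused to a five-membered ring, and the ethoxy group sits on a ring double bond.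

From these structures the forecaster reasoned that the ethoxy group would activate the diene running from C7 to C9. It judged that the alkene carried no activating group and that the tether would do the main work by holding the two partners close. The forecaster expected a cost from the forming five-membered ring and from folding the reactant out of its extended lowest conformer, and it reasoned that the barrier should lie a little above that of an activated case. The forecaster thought that the short three-carbon link would pull in C9-C2 and make it the shorter forming bond at the transition state. C7-C3 should lag somewhat, the forecaster argued, since it joins the enriched diene terminus to the unsubstituted alkene carbon, but that reason is mistaken, as such a pairing usually helps a bond to lead. Both bonds should stay clear of their final single-bond lengths, and the forecaster concluded that the transition state would sit about midway between reactant and product.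

The height of the climb comes up for examination now. In what follows, here the level is ωB97X-D/def2-SVP//B3LYP-D3(BJ)/def2-SVP in the gas phase, energies are told in enthalpy and a barrier is measured from the reactant at its lowest located minimum, save where something else is named. For this step the calculation gives a 30.1 kcal/mol barrier in enthalpy above the reactant at its lowest located minimum at ωB97X-D/def2-SVP//B3LYP-D3(BJ)/def2-SVP in the gas phase. The blind forecast of 25.0 kcal/mol for the barrier in enthalpy above the reactant at its lowest located minimum at ωB97X-D/def2-SVP//B3LYP-D3(BJ)/def2-SVP in the gas phase turned out 5.1 kcal/mol too low. Across the whole step it assigns a -40.0 kcal/mol reaction energy in enthalpy between the reactant and the product, each at its lowest located minimum at ωB97X-D/def2-SVP//B3LYP-D3(BJ)/def2-SVP in the gas phase.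

Next comes the saddle point, where the two rings meet in a cis fusion. The optimised structure has C9-C2 at 2.31 Å at the transition state. The forecast of 2.15 Å for C9-C2 turned out 0.16 Å too short. The outer bond appears as C7-C3 at 2.15 Å. The forecast of 2.30 Å for C7-C3 turned out 0.15 Å too long, which counts as a hit. The guess that C9-C2 would be the shorter forming bond, with C7-C3 lagging, does not hold. For comparison, the closed rings carry C9-C2 at 1.55 Å at the product end of the path and C7-C3 at 1.53 Å.

How far the bonds have changed is the remaining matter. Here, by bond order is meant the Wiberg bond order in the IAO basis, by charge the IAO charge, at B3LYP-D3(BJ)/def2-SVP. The forming pair appears as C9-C2 with a bond order of 0.32 at the transition state and C7-C3 with a bond order of 0.43. Along the diene chain the computed structure has C1-C8 with a bond order of 1.33, C9-C1 with a bond order of 1.51 and C8-C7 with a bond order of 1.39. The alkene unit stands with C2-C3 with a bond order of 1.50. C9-C2 stands at 33% of its change in bond order, and C7-C3 stands at 42% of its change in bond order. On average the two forming bonds stand at 38% of their change in bond order, and the calculation assigns a synchronicity of 0.87 at the transition state. The path has a single stage. That leaves the place of the saddle point on the path. The blind forecast that the transition state would be central does not hold: this is an early transition state. For steps of this kind the more reliable ωB97M-V/def2-TZVP puts the reaction energy about 5 kcal/mol higher than ωB97X-D/def2-SVP does, which would make it about -35 kcal/mol in enthalpy for this step.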